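At first sight of the two structures, the forecaster thought of one linear dipole and one terminal triple bond. The reaction as drawn is `[CH:9]#[N+:3][CH2-:5].COC(=O)OC[C:8]#[CH:2]>>COC(=O)OC[C:8]1=[CH:2][CH2:5][N:3]=[CH:9]1`. As drawn, from left to right, this step is a 1,3-dipolar cycloaddition of a nitrile ylide to an alkyne. Partner A is `[CH:9]#[N+:3][CH2-:5]`, which bears N3, C5 and C9, and partner B is `[CH:2]#[C:8]COC(=O)OC`, which bears C2 and C8. Partner A is a chain of three atoms with N3 in the middle. N3 carries the formal positive charge, C9 is joined to it by a triple bond, and C5 is the methylene end with the formal negative charge. Partner B ends in the triple bond between C8 and C2. C2 is the terminal carbon, and C8 bears a methylene joined through oxygen to the carbonate group. Two bonds must form, C9-C8 and C5-C2, and C8-C2 drops to a double bond, as does N3-C9. The product as drawn holds a five-membered ring.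

The forecaster expected both new bonds to form in a single transition state. It reasoned that C5 would be strongly carbanionic and that C9 would be electrophilic, which is probably mistaken, as the nucleophilic end of a simple nitrile ylide is usually the nitrile carbon, here C9. The forecaster judged the alkyne to be essentially unactivated. It reasoned that the filled orbital of the dipole should govern the reaction through the empty orbital of the alkyne. The forecaster argued that one dominant interaction should make the two contacts unequal. C5-C2 was expected to be the shorter contact, driven by the supposed carbanion at C5. The forecaster expected C9-C8 to stay longer because C9 would have to bend and, it mistakenly thought, C8 would have to pyramidalise, whereas an alkyne carbon bends towards a trigonal planar shape. The forecaster judged nitrile ylides to be among the most reactive dipoles. It reasoned that forming two strong sigma bonds from an alkyne should be strongly exothermic. The forecaster concluded that the barrier should be low and that the transition state should be early.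

The optimised saddle point supplies the distances, beginning with the contact at the substituted alkyne carbon. This structure has C9-C8 at 2.47 Å at the transition state. The forecast of 2.60 Å for C9-C8 was 0.13 Å too long, which counts as a hit. The contact at the terminal carbon comes next, with C5-C2 at 2.42 Å. The forecast of 2.25 Å for C5-C2 was 0.17 Å too short. In the finished ring the same two bonds stand at C9-C8 at 1.48 Å at the product end of the path and C5-C2 at 1.50 Å.

The height of the climb to this saddle point needs a convention: barriers are counted from the separated molecules; unless something else is named they are given in electronic energy with zero-point energy, in the gas phase, at ωB97M-V/def2-TZVP//B3LYP-D3(BJ)/def2-SVP. Several functionals were applied to the same structures. With the saddle point and the minima on both sides kept as optimised at B3LYP-D3(BJ)/def2-SVP, the barrier in electronic energy with zero-point energy above the separated molecules in the gas phase comes to 4.7 kcal/mol at B3LYP-D3(BJ)/def2-SVP, 7.9 kcal/mol at B3LYP/6-31G(d), 3.0 kcal/mol at B3LYP-D3(BJ)/6-31G(d), 7.3 kcal/mol at M06-2X/def2-TZVP and 6.9 kcal/mol at ωB97M-V/def2-TZVP. The blind forecast of 8.0 kcal/mol for the barrier in electronic energy with zero-point energy above the separated molecules at ωB97M-V/def2-TZVP//B3LYP-D3(BJ)/def2-SVP in the gas phase was 1.1 kcal/mol too high, which counts as a hit. Between the two ends of the step the calculation finds a reaction energy of -91.1 kcal/mol in electronic energy with zero-point energy between the separate, relaxed molecules of the two sides at ωB97M-V/def2-TZVP//B3LYP-D3(BJ)/def2-SVP in the gas phase. The path has a single stage.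

Solvent enters through continuum models, one polar and one apolar medium being tried. Going from the gas phase to the SMD (solvation model based on density) continuum model of acetonitrile at B3LYP-D3(BJ)/def2-SVP, in electronic energy, raises the barrier, counted from the separated molecules, by 1.1 kcal/mol. Going from the gas phase to the SMD (solvation model based on density) continuum model of toluene at B3LYP-D3(BJ)/def2-SVP, in electronic energy, moves the barrier, counted from the separated molecules, by 0.4 kcal/mol, which counts as about the same.

The energy of the saddle point can also be taken apart into its two contributions. Reaching the saddle-point shapes has a price: the electronic distortion energy of partner A at B3LYP-D3(BJ)/def2-SVP in the gas phase, 9.8 kcal/mol, is larger than that of partner B, 6.0 kcal/mol. Against this stands an electronic interaction energy of -12.1 kcal/mol between the two distorted partners at the transition state at B3LYP-D3(BJ)/def2-SVP in the gas phase.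

The frontier orbitals of the separate partners offer two possible pairings. One pairing brings together the HOMO of partner A at -5.8 eV at B3LYP-D3(BJ)/def2-SVP and the LUMO of partner B at 0.3 eV at B3LYP-D3(BJ)/def2-SVP. The other brings together the HOMO of partner B at -7.7 eV at B3LYP-D3(BJ)/def2-SVP and the LUMO of partner A at -0.5 eV at B3LYP-D3(BJ)/def2-SVP. The gap from the HOMO of partner A to the LUMO of partner B at B3LYP-D3(BJ)/def2-SVP, 6.1 eV, is smaller than the gap from the HOMO of partner B to the LUMO of partner A at B3LYP-D3(BJ)/def2-SVP, 7.2 eV.

Electron flow and bonding at the saddle point remain to be described. Charges are IAO charges and bond orders are Wiberg bond orders in the IAO basis, at B3LYP-D3(BJ)/def2-SVP. Between the partners, partner A has given up 0.10 e of charge at the transition state, and partner B has taken up 0.10 e of charge at the transition state. On the alkyne, the substituted carbon shows a charge of -0.02 e on C8 at the reactant end of the path and a charge of -0.05 e on C8 at the transition state. The terminal carbon shows a charge of -0.22 e on C2 at the reactant end of the path and a charge of -0.25 e on C2 at the transition state.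

The new bonds stand at a C9-C8 bond order of 0.20 and a C5-C2 bond order of 0.23. Of the bonds already present, the partners keep a C8-C2 bond order of 2.64 and an N3-C5 bond order of 1.48. The pair of new bonds has a synchronicity of 0.90 at the transition state. How far each has come along its own change is the last question. C9-C8 has made 17% of its change in bond order at the transition state, and C5-C2 has made 21% of its change in bond order. On average the two forming bonds stand at 19% of their change in bond order. The blind forecast that the transition state would be early holds: the transition state is early.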